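Look first at what sits at the reacting carbons: an acetoxy group on an inner carbon of the diene, and a bromine and an aldehyde group on one alkene carbon of its partner. The step as drawn is `CC(=O)O[C:5]([CH:1]=[CH2:6])=[CH2:9].O=C[C:8](Br)=[CH2:7]>>CC(=O)O[C:5]1=[CH:1][CH2:6][C@@:8](Br)(C=O)[CH2:7][CH2:9]1`. The step drawn here, read from left to right, is a Diels-Alder reaction.

The diene `[CH2:6]=[CH:1][C:5](=[CH2:9])OC(C)=O` is a chain of four carbons in the order C6, C1, C5, C9, with double bonds at C6-C1 and C5-C9. C6 and C9 are methylene ends. C1 bears one hydrogen, and C5 bears the oxygen of the acetoxy group. The partner `[CH2:7]=[C:8](Br)C=O` is a three-carbon aldehyde with its double bond at C8-C7. C7 is a methylene end, while C8 holds the bromine and the aldehyde group and has no hydrogen.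

Two bonds form, each from an end of the diene to a carbon of the alkene. C6-C8 joins the end next to C1 to the carbon with the bromine, and C9-C7 joins the end next to C5 to the methylene end of the partner. At the saddle point the reacting atoms form a ring of six atoms, and the arrangement is exo, with the aldehyde's carbonyl group s-cis to the C8-C7 double bond. C6-C1 drops to a single bond, C5-C9 drops to a single bond, and C8-C7 drops to a single bond, while C1-C5 rises to a double bond. Nothing leaves either molecule.

The product `CC(=O)O[C:5]1=[CH:1][CH2:6][C@@:8](Br)(C=O)[CH2:7][CH2:9]1` has a new six-membered carbon ring. Its one ring double bond, C1-C5, carries the acetoxy group on C5, and C8 is now a stereocentre bearing the bromine and the aldehyde group.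

Geometries from B3LYP-D3(BJ)/def2-SVP; on them electronic energies in the gas phase, barriers from the separated molecules. +3.8 kcal/mol: by so much this step's barrier moves from B3LYP-D3(BJ)/def2-SVP, 6.7 kcal/mol, to B3LYP-D3(BJ)/def2-TZVP, 10.5 kcal/mol. Eight of ten of the 3,831 steps of its class computed alike show a move between +3.3 kcal/mol and +5.1 kcal/mol, with a median of +4.1 kcal/mol: this step lies inside that span. A next step of this class computed alike: its barrier at B3LYP-D3(BJ)/def2-SVP plus the class's median, give or take 1.0 kcal/mol, is what to expect at B3LYP-D3(BJ)/def2-TZVP: it held in eight of ten or more of these steps. For this step too the sum came within the allowance: 10.8 kcal/mol, 0.3 kcal/mol from its barrier at B3LYP-D3(BJ)/def2-TZVP.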